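Question: for the step `C[C:5](O)([C-:4]=[NH2+:7])[CH2:6]C#N>>C/[C:5](O)=[C:4](\[NH2:7])[CH2:6]C#N`, how high is the barrier, how long are the two changing carbon-carbon bonds at the transition state, and where on the path does that transition state lie?

The forecaster thought at once of a shift of the cyanomethyl group from one carbon to its neighbour. The drawn structures show the frame for that. In `C[C:5](O)([C-:4]=[NH2+:7])[CH2:6]C#N` the methylene carbon C6 is bonded to C5, the carbon that also bears a methyl group and a hydroxyl group. Next to C5 stands C4, drawn with a formal negative charge and a double bond to the positively charged N7. In `C/[C:5](O)=[C:4](\[NH2:7])[CH2:6]C#N` the formal charges are gone. C6-C4 forms and C6-C5 breaks. C5-C4 rises to a double bond, and C4-N7 drops to a single bond. C4, C5 and C6 are the three atoms of the ring at the transition state.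

The forecaster reasoned that C4 could be treated as a carbene centre bearing an amino group. It reasoned that such a centre should accept a migrating group readily, since the group could slide into an empty orbital there. The amino group was expected to damp that readiness by donating its lone pair, which should make the climb harder. The forecaster argued that the hydroxyl group on C5 would push the other way, because its oxygen lone pair should steady positive character growing on C5. The cyanomethyl group was expected to carry some negative charge comfortably while it moved. The forecaster judged that the neutral, conjugated product should lie well below the reactant, so that the transition state would come early. On the geometry, the forecaster pictured a bridged arrangement in which the new bond would still be long, while the old bond would be stretched only a little beyond an ordinary single bond. Weighing the opposing influences, the forecaster expected a barrier of middling height.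

Now the calculation, starting with the geometry. The bond that is to be given up starts with a C6-C5 distance of 1.57 Å at the reactant end of the path. The saddle point shows C6-C4 at 2.07 Å and C6-C5 at 2.15 Å at the transition state. The new bond ends with a C6-C4 distance of 1.52 Å at the product end of the path. According to the calculation, the path has a single stage.

How far have the bonds changed at the saddle point? A convention is needed here: by bond order is meant the Wiberg bond order in the IAO basis, by charge the IAO charge, at B3LYP-D3(BJ)/def2-SVP. The calculation gives a C6-C4 bond order of 0.38 at the transition state and a C6-C5 bond order of 0.37. The two bonds that only change their order show a C4-N7 bond order of 1.36 and a C5-C4 bond order of 1.28. Expressed as progress, C6-C4 has made 38% of its change in bond order, and C6-C5 has made 60% of its change in bond order. As an average, the two forming and breaking bonds have made 49% of their change in bond order on average. The calculation also gives a synchronicity of 0.78 at the transition state.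

The forecaster's argument turned on charge at C5 and on the migrating carbon, and the charges can be put beside it. On C5 the calculation gives a charge of 0.23 e on C5 at the reactant end of the path and then a charge of 0.29 e on C5 at the transition state. On C6 it gives a charge of -0.29 e on C6 at the reactant end of the path and then a charge of -0.33 e on C6 at the transition state.

The energies come next, and their convention is this: barriers are counted from the minimum at the reactant end of the path; unless something else is named they are given in electronic energy, in the gas phase, at ωB97M-V/def2-TZVP//B3LYP-D3(BJ)/def2-SVP. For the climb, the same saddle point gives a barrier in electronic energy above the minimum at the reactant end of the path in the gas phase of 33.0 kcal/mol at B3LYP-D3(BJ)/def2-SVP, 36.1 kcal/mol at M06-2X/def2-TZVP and 37.0 kcal/mol at ωB97M-V/def2-TZVP. For the whole step the calculation gives a reaction energy of -34.3 kcal/mol in electronic energy between the minima at the two ends of the path at ωB97M-V/def2-TZVP//B3LYP-D3(BJ)/def2-SVP in the gas phase.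

The verdicts remain, guess by guess. On the forming bond: the blind forecast of 2.05 Å for C6-C4 at the transition state came out 0.02 Å too short, which counts as a hit. On the breaking bond: the forecast of 1.80 Å for C6-C5 came out 0.35 Å too short. On the place of the saddle point along the path: the blind forecast that the transition state would be early does not hold: the transition state is central. On the height of the climb: the blind forecast of 17.0 kcal/mol for the barrier in electronic energy above the minimum at the reactant end of the path at ωB97M-V/def2-TZVP//B3LYP-D3(BJ)/def2-SVP in the gas phase came out 20.0 kcal/mol too low.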